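Which bonds change in this step? `[Rh+2:3]<-1<-2<-3<-4(<-[c]5(C)[c]4([c-]1(C)[c]2(C)[c]35C)C)(<-[n:6]1c(-c2[cH:5]cc(cc2)C)cc2c(cccc2N(C)C)c1[OH:4])[O:1]C(=[O:7])C>>[Rh+2:3]<-1<-2<-3<-45(<-[n:6]6c([OH:4])c7cccc(N(C)C)c7cc6-c6[c:5]5cc(cc6)C)(<-[O:1]=C(C)[OH:7])<-[c]5(C)[c]4([c-]1([c]3(C)[c]52C)C)C` In the drawing Rh3-C5 and H5-O7 form while C5-H5 breaks. The step is a carbon-hydrogen cleavage at rhodium in which a bound carboxylate takes the hydrogen. An arrow in the drawing shows a ligand atom that lends electrons to the metal, and neighbouring carbons with arrows are held side-on as one unit. The geometries and energies are those of the neural network potential OrbMol v2.

Now read what sits on the metal. At the start Rh3 holds pentamethylcyclopentadienyl and acetate. N6 of the fused ring system holds Rh3 as well, and the aryl ring that carries C5 hangs on the carbon next to N6, with a methyl group on that aryl ring and a dimethylamino group on the far ring of the fused system. O1 is the acetate oxygen on the metal, O7 is its free carbonyl oxygen, and H4 sits on the hydroxyl at the other carbon next to N6. At the start C5 touches Rh3, although the drawing gives no bond. The system is a cation with one charge, computed without a counterion. The start is the form with one arm of the carboxylate free, and the cost of reaching it from the chelate is left out.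

A forecaster saw the kind of step, the drawing and a short note on the start, and no number. The forecaster read the metal as a cationic, electron-poor rhodium centre and took O7 as the internal base that would pull off H5. With C5 already touching Rh3, it judged the aryl ring pre-organised and the tether through N6 ready to close a metallacycle with little strain, leaving mainly the stretching of C5-H5 and the turn of the acetate toward H5 to pay for. The charge, it reasoned, polarised the arene bond and made the proton easy to remove, while the aryl methyl and the remote dimethylamino group gave only mild donation and the ring and the heterocycle added some steric cost. A moderately basic acetate reaching H5 through a cyclic transition state looked favourable, and with an electronic reference starting from a stabilised minimum and no entropy counted, the forecaster settled on a fairly low barrier. It placed the saddle near the midpoint of proton transfer, perhaps slightly late, with Rh3-C5 almost formed and H5 shared about evenly between C5 and O7.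

Here is what the calculation found. OrbMol v2 aims to copy ωB97M-V/def2-TZVPD, and a small network trained at this level on similar steps corrected its electronic energies. Zero-point energy is left out of the electronic energies, and a hydrogen moves in this step. Energies are gas-phase electronic energy, counted from the starting minimum. The search located a saddle point 13.2 kcal/mol above the start. A single initial conformer underlies the barrier. The guess for the barrier, 13.0 kcal/mol, lay 0.2 kcal/mol too low. The end lies at 0.8 kcal/mol against the start, which counts as level.

At the transition state Rh3-C5 reads 2.19 Å; it is 2.62 Å in the first minimum and 2.04 Å in the second minimum. For Rh3-C5 at the saddle point the guess was 2.17 Å, 0.02 Å too short. C5-H5 runs from 1.09 Å in the first minimum to 1.38 Å at the saddle. On C5-H5 at the saddle the forecaster named 1.36 Å, which is 0.02 Å too short. H5-O7 is 1.29 Å in the transition state and 0.99 Å in the second minimum. In the first minimum Rh3-O1 is 2.08 Å, at the transition state 2.13 Å, in the second minimum 2.18 Å. In the first minimum the contact H4···O1 is 1.7 Å, at the saddle point 1.9 Å, in the second minimum 2.5 Å. At the saddle point the angle C5-H5-O7 comes to 166°. At the transition state the angle O1-Rh3-C5 comes to 103°. The angle N6-Rh3-C5 moves from 77° in the transition state to 78° in the second minimum. With the new bond in place, N6, Rh3 and C5 share one metallacycle. Only this one step of the cycle was calculated.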